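Start at the two nitrogens, which sit side by side in the drawing: `C[N-:7][N+:4](=[C:3](C)C)[CH3:2]>>C[N:7]([N:4]=[C:3](C)C)[CH3:2]`. In this step a carbon-nitrogen bond forms and a carbon-nitrogen bond breaks; the steps of its class, steps that start from one molecule, taken from two public data sets and computed anew, all share this pattern of bonds between the same elements. For the class it counts which bonds change and which of them share an atom, nothing else in the molecule; no member has more than 9 non-hydrogen atoms. The reactant is a small open-chain molecule of seven non-hydrogen atoms, two of them nitrogen, and it carries opposite formal charges on neighbouring atoms. N7 bears the negative charge and one methyl group, and its other bond runs to N4. N4 bears the positive charge and has three neighbours: N7, the methyl carbon C2, and C3, to which it is double-bonded. C3 carries two methyl groups of its own. The reacting group is the methyl group on N4: C2 has three hydrogens and a single bond to a non-hydrogen atom, and it starts on the positively charged nitrogen, next door to the negatively charged one. The C2-N4 bond breaks and the C2-N7 bond forms. The product is a neutral molecule with no formal charges: N7 now bears two methyl groups, C2 among them, and N4 has just two neighbours, N7 and C3. One level throughout, B3LYP-D3(BJ)/def2-SVP, gas phase, geometries and harmonic frequencies included; in this class one molecule passes through the saddle point; each barrier is taken from the minimum at the reactant end of the path. The energy that vibrations keep at absolute zero, the zero-point energy, differs between starting point and saddle point: that difference is added to the electronic barrier. The electronic barrier of this step, 60.8 kcal/mol, becomes 58.3 kcal/mol with zero-point energy: the correction amounts to -2.5 kcal/mol. 49 steps of the class are counted: their median correction is -2.2 kcal/mol, and four of five run from -3.1 kcal/mol to -1.4 kcal/mol; this step's correction lies inside that range. The rule to carry over: electronic barrier less 2.2 kcal/mol gives the barrier with zero-point energy, within 0.9 kcal/mol for at least four in five counted steps. Here: 58.6 kcal/mol with the median correction, 58.3 kcal/mol by the calculation: 0.3 kcal/mol apart, inside the margin.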